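`O=[S@:5]1[CH2:6][C:1](c2ccc(Br)cc2)=[CH:3][CH2:2][O:9]1`

A para-bromophenyl group sits on C1, one of the two carbons of the ring's carbon-carbon double bond, in the reaction `O=[S@:5]1[CH2:6][C:1](c2ccc(Br)cc2)=[CH:3][CH2:2][O:9]1>>O=[S:5]=[O:9].Brc1ccc([C:1](=[CH2:6])[CH:3]=[CH2:2])cc1`. The step drawn here, read from left to right, is a retro-hetero-Diels-Alder loss of sulfur dioxide from a sultine to a diene. The reactant `O=[S@:5]1[CH2:6][C:1](c2ccc(Br)cc2)=[CH:3][CH2:2][O:9]1` contains a six-membered ring, drawn with S5, C6, C1, C3, C2 and O9 in that sequence. S5 bears an oxo oxygen outside the ring, is bonded to the ring atoms C6 and O9, and is drawn as a stereocentre. C6 is a methylene group between S5 and C1. C1 carries the aryl group and is doubly bonded to C3, which bears one hydrogen. C2 is a second methylene group, lying between C3 and O9, so the ring oxygen links C2 to sulfur. The bromine stands para to C1 on the aryl ring and is bonded to no reacting atom. The ring opens at two places: the sulfur-carbon bond C6-S5 breaks, and the carbon-oxygen bond C2-O9 breaks. No bond forms between atoms that are unbonded in the reactant. O9-S5 rises to a double bond, and S5 now bears two doubly bonded oxygens in `O=[S:5]=[O:9]`, with the stereocentre gone. In the open-chain diene `Brc1ccc([C:1](=[CH2:6])[CH:3]=[CH2:2])cc1`, C6-C1 and C3-C2 each rise to a double bond, C1-C3 drops to a single bond, and C6 and C2 are terminal methylene groups, with the aryl group still on C1. Geometries from B3LYP-D3(BJ)/def2-SVP; on them electronic energies in the gas phase, barriers from the reactant at its lowest located minimum. The barrier of this step: 18.8 kcal/mol at B3LYP-D3(BJ)/def2-SVP; 14.0 kcal/mol at B3LYP-D3(BJ)/def2-TZVP; the move, -4.8 kcal/mol. Its class, 78 steps computed alike, has a median of -4.6 kcal/mol for that change, with eight of ten from -5.3 kcal/mol to -3.2 kcal/mol: this step lies inside that span. In eight of ten or more of these steps the class's median, added to the barrier at B3LYP-D3(BJ)/def2-SVP, gave the barrier at B3LYP-D3(BJ)/def2-TZVP to within 1.4 kcal/mol: on a next step of the class computed alike allow for that much. Held against this step: the sum, 14.2 kcal/mol, lies 0.2 kcal/mol from the barrier at B3LYP-D3(BJ)/def2-TZVP, 14.0 kcal/mol: inside the allowance.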